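The question: for the step `CC(=O)[C:3]#[N+:5][N-:4]C.CC(C)[C:6]#[CH:2]>>CC(=O)[c:3]1[n:5][n:4](C)[cH:2][c:6]1C(C)C`, how high is the barrier, how long are C3-C6 and N4-C2 at the transition state, and what does that transition state look like?

The forecaster could see the structures, the bonds that change, the level, the medium and what was asked. It could see no number of the calculation. What it had in front of it can be read off the drawing by anyone. The product as drawn holds a five-membered ring. In that product C3 bears the acetyl group and is bonded to N5, and N5 is bonded to N4, which bears a methyl group. C6 bears the isopropyl group, and C2 bears a hydrogen. The bonds that form are C3-C6 and N4-C2. As drawn, from left to right, this step is a 1,3-dipolar cycloaddition of a nitrile imine to an alkyne. Partner A is `C[N-:4][N+:5]#[C:3]C(C)=O`, which bears C3, N4 and N5, and partner B is `[CH:2]#[C:6]C(C)C`, which bears C2 and C6.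

The forecaster argued that two sigma bonds would arise from two pi systems at a large cost in entropy. It reasoned that the acetyl group would make C3 the electrophilic end of the dipole. It reasoned that the mildly donating isopropyl group would leave the density of the alkyne more on C2. The forecaster judged the pairing of C3 with C6 and N4 with C2 to be the less favoured one, because the carbons bearing the acetyl and isopropyl groups would have to approach each other. The forecaster expected a barrier above that of the other pairing for these reasons. The forecaster reasoned that the C3-C6 contact would be electronically mismatched and would therefore be only moderately advanced. It reasoned that N4-C2 would be a little shorter, since the richer terminus of the alkyne would meet the nitrogen there. The forecaster concluded that the transition state would be central, with bond formation roughly midway.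

Now to the calculation. For the energies, unless something else is named, barriers are counted from the complex of the two partners and given in free energy (low modes after Grimme, 1 M), in the gas phase, at ωB97M-V/def2-TZVP//B3LYP-D3(BJ)/def2-SVP. The calculation gives a 14.7 kcal/mol barrier at ωB97M-V/def2-TZVP//B3LYP-D3(BJ)/def2-SVP in the gas phase, in free energy (low modes after Grimme, 1 M), above the complex of the two partners. The blind forecast of 20.0 kcal/mol for the barrier in free energy (low modes after Grimme, 1 M) above the complex of the two partners at ωB97M-V/def2-TZVP//B3LYP-D3(BJ)/def2-SVP in the gas phase turned out 5.3 kcal/mol too high. The whole step carries a -101.8 kcal/mol reaction energy at ωB97M-V/def2-TZVP//B3LYP-D3(BJ)/def2-SVP in the gas phase, in free energy (low modes after Grimme, 1 M), between the minima at the two ends of the path. The path has a single stage.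

Next come the frontier orbitals of the two partners. Partner A has the HOMO of partner A at -6.5 eV at B3LYP-D3(BJ)/def2-SVP and the LUMO of partner A at -1.6 eV at B3LYP-D3(BJ)/def2-SVP. Partner B has the HOMO of partner B at -7.3 eV at B3LYP-D3(BJ)/def2-SVP and the LUMO of partner B at 1.0 eV at B3LYP-D3(BJ)/def2-SVP. Set against each other across the two partners, the gap from the HOMO of partner A to the LUMO of partner B at B3LYP-D3(BJ)/def2-SVP, 7.5 eV, is larger than the gap from the HOMO of partner B to the LUMO of partner A at B3LYP-D3(BJ)/def2-SVP, 5.7 eV.

The geometry of the saddle point is the next question, and the bond between the two carbons comes up here. The optimised structure has a C3-C6 distance of 2.34 Å at the transition state. The forecast of 2.30 Å for C3-C6 turned out 0.04 Å too short, which counts as a hit. The bond between nitrogen and carbon is the other contact of the ring, and the same structure has an N4-C2 distance of 2.46 Å. The forecast of 2.25 Å for N4-C2 turned out 0.21 Å too short. For comparison, the calculation has a C3-C6 distance of 1.43 Å at the product end of the path and an N4-C2 distance of 1.37 Å.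

The electrons are the next thing to look at. For this part, charges are IAO charges and bond orders are Wiberg bond orders in the IAO basis, at B3LYP-D3(BJ)/def2-SVP. At the nitrogen terminus the calculation places -0.24 e on N4 at the reactant end of the path beside -0.18 e on N4 at the transition state. Its partner atom in the new bond has -0.26 e on C2 at the reactant end of the path beside -0.22 e on C2 at the transition state. At the other end of the forming ring stand -0.08 e on C3 at the reactant end of the path and -0.03 e on C3 at the transition state. The carbon facing it has -0.03 e on C6 at the reactant end of the path and -0.04 e on C6 at the transition state. The two molecules as wholes carry a net charge of -0.01 e on partner A at the transition state and a net charge of 0.01 e on partner B at the transition state.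

How far have the bonds come at the saddle point? The structure shows C3-C6 with a bond order of 0.22 at the transition state and N4-C2 with a bond order of 0.17. The two bonds drawn as triple bonds in the partners appear as C3-N5 with a bond order of 1.96 and C6-C2 with a bond order of 2.64. C3-C6 has covered 17% of the way to its product bond order, and N4-C2 has covered 13% of the way to its product bond order. On average the two forming bonds stand at 15% of their change in bond order. The blind forecast that the transition state would be central does not hold: the saddle point is early.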